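Look at the bonds that have to be made and broken in `Brc1ccc([C@@H:6]([O:4][CH:2]=[CH2:1])[CH:8]=[CH2:3])cc1>>Brc1ccc(/[CH:6]=[CH:8]/[CH2:3][CH2:1][CH:2]=[O:4])cc1`: C1-C3 has to be made, and O4-C6 has to be broken. As drawn, from left to right, this step is a Claisen-type [3,3]-sigmatropic rearrangement of an allyl vinyl or allyl aryl ether, sulfide or amine.

What is the starting molecule? Read it from the oxygen outward. O4 is an ether oxygen with two carbon arms. On one side it holds C2, a carbon with one hydrogen, and C2 is doubly bonded to C1, a bare methylene end: this arm is a vinyl group. On the other side it holds C6, a stereocentre as drawn. C6 carries one hydrogen, a phenyl ring with bromine para to C6, and C8. C8 has one hydrogen and is doubly bonded to C3, a second methylene end: this arm is the allyl part of the ether.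

And the product? It is an open chain with an aldehyde at one end and the bromophenyl ring at the other. Walk along it from the oxygen: O4 is doubly bonded to C2, C2 is joined to C1, C1 to C3, C3 to C8, and C8 is doubly bonded to C6, which bears the ring.

What happens to the bonds in between? The new bond C1-C3 joins the two methylene ends, and O4-C6 breaks, which parts the oxygen from the carbon bearing the ring. Four other bonds change in the same step: C2-O4 rises to a double bond, C6-C8 rises to a double bond, C1-C2 drops to a single bond, and C8-C3 drops to a single bond.

Which groups sit on the reacting atoms? You find one, the bromophenyl ring on C6. C1 and C3 carry two hydrogens each, C2 and C8 carry one each, and no other group sits on them. The bromine stands at the para carbon of the ring, outside the reacting atoms. At the saddle point the reacting atoms C1, C2, O4, C6, C8 and C3 form a ring of six atoms, in the shape of a boat.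

Counted from the minimum at the reactant end of the path, the energies are electronic, at B3LYP-D3(BJ)/def2-SVP in the gas phase; how far a bond has come is measured by the share made of its change in Wiberg bond order from end to end of the path. This step's barrier is 26.5 kcal/mol and its reaction energy -21.1 kcal/mol. The saddle point in numbers: C1-C3 2.62 Å (bond order 0.21) and O4-C6 2.02 Å (bond order 0.35). On the mean the two forming and breaking bonds have come 42% of their way at the saddle point; the 2,117 steps of its class computed alike show a median of 44%, eight of ten between 37% and 54%: this step lies inside that span. Of these steps the half with a reaction energy of -16.3 kcal/mol or under has its saddle points at a median of 41%, the other half at 46%: in this class the bonds have come less far at the saddle points of the more downhill steps; this step is of the more downhill half. Three classes computed alike, in the order of their median reaction energies, each with that median and with the median of how far the bonds have come at its saddle points: 274 steps of the kind a retro-Diels-Alder loss of dinitrogen from a 3,6-dihydropyridazine to a diene: -31.5 kcal/mol, 38%; this step's own class, 2,117 steps: -16.3 kcal/mol, 44%; 284 steps of the kind a four-electron ring opening of a 1-azetine: -6.2 kcal/mol, 46%. On a next step of this step's class allow for 10 points to either side of the class's median: eight of ten or more of its steps lie within that; less far the more downhill that next step is.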